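The 1,3-dioxolan-2-yl member: `C[BH-:1](C)[N+:5](C1OCCO1)=[C:4](C)C>>C[B:1](C)[N:5](C1OCCO1)[CH:4](C)C`. The difluoromethyl member: `C[BH-:1](C)[N+:5](C(F)F)=[C:4](C)C>>C[B:1](C)[N:5](C(F)F)[CH:4](C)C`. Taken from left to right as drawn, the one reaction is a hydride shift from boron to carbon in the Lewis adduct of a borane and an imine and so is the other.

The 1,3-dioxolan-2-yl member and the difluoromethyl member have the same reacting atoms, and each has a single molecule on either side of the arrow. On the left-hand side, B1 carries two methyl groups and H1 and is bound to N5, N5 is joined to C4 by a double bond, and C4 carries two methyl groups. B1 bears a negative formal charge and N5 a positive one. The right-hand side has neither formal charge: B1 has three bonds and N5 has three single bonds. The right-hand side has the new bond H1-C4, and B1-H1 is lost. C4-N5 drops to a single bond. The one group that is changed is the substituent on N5. In the 1,3-dioxolan-2-yl member it is a five-membered ring with two oxygen atoms, attached through the ring carbon that lies between them. In the difluoromethyl member it is a carbon bearing two fluorine atoms and one hydrogen. On both sides of each reaction, this group sits directly on N5, an atom whose bonds change, and its attaching carbon stands two bonds from C4 and two bonds from B1.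

For both members the reaction energy is taken between the reactant and the product, each at its lowest located minimum, right-hand side less left-hand side; structures are not part of the comparison: reactants and products are those optimised at B3LYP-D3(BJ)/def2-SVP for both levels; reaction energies are ranked with their signs, the more negative being the lower, and not ranked at 1.0 kcal/mol or less apart; gas phase and electronic energy are common to the four reaction energies. Taken at M06-2X/def2-TZVP, the reaction energy is -35.9 kcal/mol in the 1,3-dioxolan-2-yl member's case and -37.0 kcal/mol in the difluoromethyl member's: a difference of 1.1 kcal/mol, and the difluoromethyl member lies lower. For the reaction energy at ωB97M-V/def2-TZVP the calculation returns -35.6 kcal/mol for the 1,3-dioxolan-2-yl member and -36.4 kcal/mol for the difluoromethyl member: a difference of 0.8 kcal/mol, too close to call. The difluoromethyl member's reaction energy less the 1,3-dioxolan-2-yl member's equals the energy of an exchange on paper, in which the difluoromethyl member's reaction runs forwards and the 1,3-dioxolan-2-yl member's backwards. The step from M06-2X/def2-TZVP to ωB97M-V/def2-TZVP changes the reaction energy of the 1,3-dioxolan-2-yl member by +0.3 kcal/mol and that of the difluoromethyl member by +0.6 kcal/mol; the difference was -1.1 kcal/mol and becomes -0.8 kcal/mol: a change of 0.3 kcal/mol. The count for this class covers 115 pairs built from 80 reactions: the median shift of a reaction energy is 0.6 kcal/mol in size, the median change of a difference 0.2 kcal/mol; eight in ten differences change by 0.4 kcal/mol or less; for the 82 pairs that can be ranked at M06-2X/def2-TZVP, the ranking at ωB97M-V/def2-TZVP is the same in 78, reversed in none and too close to call in 4; that count includes this pair. If the pair is a new one of this class, estimate the difference at ωB97M-V/def2-TZVP by the one at M06-2X/def2-TZVP; eight times out of ten the two lie within 0.4 kcal/mol; the ranking is kept in 78 of 82 ranked pairs; one reaction energy alone shifts by 0.6 kcal/mol in the median, at least double the 0.2 kcal/mol of a difference; the accuracy of either level is not what these counts test. This pair's own difference changes by 0.3 kcal/mol between the two settings, within the rule's 0.4 kcal/mol; at M06-2X/def2-TZVP the lower reaction energy belongs to the difluoromethyl member; at ωB97M-V/def2-TZVP the call is too close.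

How often such an estimate holds was counted on some computed cases of the class; for further cases it may hold less often.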